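Exam question: for `CCC[C:5]#[N+:6][S-:8].C1C[C:9](=[O:7])CCO1>>CCC[C:5]1=[N:6][S:8][O:7][C:9]12CCOCC2`, at what point between reactant and product does the transition state lie, and how high is the barrier?

As drawn, from left to right, this step is a 1,3-dipolar cycloaddition of a nitrile sulfide to a carbonyl group. This way round is one of two ways in which these two partners could add; calculation alone does not settle which way such partners take in an experiment.

Start from the structures. Partner A is `CCC[C:5]#[N+:6][S-:8]`, which bears C5, N6 and S8, and partner B is `[O:7]=[C:9]1CCOCC1`, which bears O7 and C9. In partner A, C5 carries a propyl chain and a triple bond to N6, which bears a formal positive charge; N6 is bonded to S8, which bears a formal negative charge. In partner B, C9 is the carbonyl carbon of a six-membered ring, double-bonded to O7, and two methylene groups on each side separate it from the ring's ether oxygen.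

Two bonds form: C5-C9 and S8-O7. C5-N6 drops to a double bond and C9-O7 drops to a single bond. C5, N6, S8, O7 and C9 make up a new five-membered ring, and C9 belongs to both rings of the product.

Is there an intermediate on the way? The path runs in one stage. The saddle point has a single imaginary frequency of 409i cm-1 and shows 1.98 Å for C5-C9 and 2.47 Å for S8-O7 at the transition state. The ring closes with C5-C9 measuring 1.54 Å at the product end of the path and S8-O7 measuring 1.72 Å.

How far has each new bond come? Here the bond orders are of Wiberg's kind, in the IAO basis and the charges are IAO charges, at B3LYP-D3(BJ)/def2-SVP. The saddle point has C5-C9 with a bond order of 0.43 at the transition state and S8-O7 with a bond order of 0.26. C5-C9 has covered 45% of the way to its product bond order, and S8-O7 has covered 31% of the way to its product bond order. The two forming bonds have made 38% of their change in bond order on average, and the transition state is early. The two drawn multiple bonds stand at C5-N6 with a bond order of 2.03 at the transition state and C9-O7 with a bond order of 1.49.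

Which partner gives electrons? Partner A has given up 0.22 e of charge at the transition state, and partner B has taken up 0.22 e of charge at the transition state. On the orbital side, the gap from the HOMO of partner B to the LUMO of partner A at B3LYP-D3(BJ)/def2-SVP, 6.6 eV, is larger than the gap from the HOMO of partner A to the LUMO of partner B at B3LYP-D3(BJ)/def2-SVP, 4.9 eV.

What does it cost to bend each partner into shape? Unless something else is named, an energy here is a free energy (harmonic, 1 M) at ωB97M-V/def2-TZVP on geometries from B3LYP-D3(BJ)/def2-SVP in the gas phase and a barrier is counted from the separated molecules. Against that convention, the bending is a matter of electronic energy: the 20.8 kcal/mol of electronic energy to distort partner A, the 14.9 kcal/mol of electronic energy to distort partner B and the electronic interaction energy of -19.2 kcal/mol between them add up to the barrier of 16.5 kcal/mol in electronic energy above the separated molecules at B3LYP-D3(BJ)/def2-SVP in the gas phase.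

How high is the free-energy climb? The calculation gives a barrier that comes to 33.7 kcal/mol in free energy (harmonic, 1 M) above the separated molecules at ωB97M-V/def2-TZVP//B3LYP-D3(BJ)/def2-SVP in the gas phase.

Where does the step end? The product side comes with a -9.0 kcal/mol reaction energy in free energy (harmonic, 1 M) between the separate, relaxed molecules of the two sides at ωB97M-V/def2-TZVP//B3LYP-D3(BJ)/def2-SVP in the gas phase.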